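Notes to self on one ring expansion, forecast against calculation. What the forecaster could see: the two drawn structures, the list of changing bonds, the level and the medium. What it had nothing of: any geometry or energy of the saddle point.

The step is `CN([C:9]1([OH:7])N[CH2:4]1)[C:5](O)=[O:6]>>CN1[C:9](=[O:7])N[CH2:4][C:5]1(O)[OH:6]`. In the reactant `CN([C:5](=[O:6])O)[C:9]1([OH:7])[CH2:4]N1`, C9 and C4 sit in a three-membered ring with a nitrogen. C9 also carries the hydroxyl group O7-H7 and the methylated nitrogen, which in turn carries the carbamic acid carbon C5 with its carbonyl oxygen O6. In the product `CN1[C:9](=[O:7])N[CH2:4][C:5]1(O)[OH:6]` there is a five-membered ring. Between the two pictures C4-C9 breaks and C5-C4 forms. O7-H7 breaks and O6-H7 forms. C5-O6 drops to a single bond and C9-O7 rises to a double bond. The reacting atoms make a ring of six atoms at the transition state.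

Now the forecast. The forecaster pictured a single transition state in which a carbon shift is coupled to an internal proton transfer. It reasoned that the methylene carbon is a poor migrating group, so the old carbon-carbon bond should be stretched long before the new one is established. The forecaster thought the proton transfer should stand about in the middle between its two oxygens. The forecaster concluded that the transition state would be central, since breaking and making would both be under way and neither would be finished. For the barrier, the forecaster argued that carbon-carbon cleavage, a poorly stabilised migrating carbon and a cramped gas-phase proton shift should make it large. It thought that opening the small ring would offset this only in part.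

Next, the geometry of the saddle point. The calculation gives lengths of 1.86 Å for C4-C9 and 1.73 Å for O7-H7 and 2.47 Å for C5-C4 and 1.01 Å for O6-H7 at the transition state. To turn distances into shares of change I need a convention: charges are IAO charges and bond orders are Wiberg bond orders in the IAO basis, at B3LYP-D3(BJ)/def2-SVP on the data set's geometries. For the two bonds of the proton the calculation gives an O7-H7 bond order of 0.13 at the transition state and an O6-H7 bond order of 0.70. For the two carbon-carbon bonds it gives a C4-C9 bond order of 0.44 and a C5-C4 bond order of 0.20. On the shares for the proton: O7-H7 has made 84% of its change in bond order, and O6-H7 has made 83% of its change in bond order. On the shares for the carbon skeleton: C4-C9 has made 53% of its change in bond order, and C5-C4 has made 21% of its change in bond order. Within the skeleton, at the transition state, C4-C9 is further along than C5-C4. Setting proton against skeleton, O7-H7 is further along than C4-C9 at the transition state. Averaged, the four forming and breaking bonds have made 60% of their change in bond order on average at the transition state. The two carbon-oxygen bonds show a C5-O6 bond order of 1.18 and a C9-O7 bond order of 1.53. The migrating carbon and its target carry a charge of -0.37 e on C4 and a charge of 0.57 e on C5.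

Then the energies, with the convention up front: what follows is electronic energy at B3LYP-D3/TZVP in the gas phase wherever nothing else is named, with each barrier counted from the reactant as the data set optimised it on its own. The saddle point and the energies, at B3LYP-D3/TZVP, come from the RGD1 data set, which assigned the saddle point to this reaction with a trained classifier and reports no path followed from it at a DFT level; ours, on the data set's geometries, are the bond orders and charges, at B3LYP-D3(BJ)/def2-SVP. The data set lists this step in the opposite direction: the side told here as the reactant is the one that it lists as the product, and the barrier told here is counted from the data set's own energies of the saddle point and of that side. The calculation gives a barrier in electronic energy at B3LYP-D3/TZVP in the gas phase (above the reactant as the data set optimised it on its own) that comes to 64.0 kcal/mol. Between the two sides it gives a reaction energy in electronic energy at B3LYP-D3/TZVP in the gas phase (between the molecules of the two sides, each as the data set optimised it on its own) that comes to -29.8 kcal/mol. For the way back it gives a reverse barrier in electronic energy at B3LYP-D3/TZVP in the gas phase (above the product as the data set optimised it on its own) that comes to 93.8 kcal/mol.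

Verdicts, item by item. On the breaking carbon-carbon bond: the blind forecast of 2.15 Å for C4-C9 at the transition state came out 0.29 Å too long. On the breaking oxygen-hydrogen bond: the forecast of 1.25 Å for O7-H7 came out 0.48 Å too short. On the position of the saddle point: the blind forecast that the transition state would be central does not hold: the saddle point is late. On the barrier: the blind forecast of 40.0 kcal/mol for the barrier in electronic energy at B3LYP-D3/TZVP in the gas phase (above the reactant as the data set optimised it on its own) came out 24.0 kcal/mol too low.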